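`[H]/N=[CH:8]/[N:14](CCC[NH2:7])[CH3:11]>>[H]/N=[CH:8]/[NH:7]CCC[N:14]=[CH2:11].[H][H]` is the first reaction and `N#[C:3][C@H:1](O)[C:13](=O)[OH:2]>>O=[C:13]=[CH:1]O.N#[C:3][OH:2]` is the second reaction. Between the open-chain formamidine that expels dihydrogen and the cyano-substituted hydroxy acid that expels cyanic acid, what is the gap between the two barriers in electronic energy, what is it in free energy, and how far does it move on the way?

The reactant of the first reaction, `[H]/N=[CH:8]/[N:14](CCC[NH2:7])[CH3:11]`, is an open-chain formamidine. Its central carbon C8 carries one hydrogen, a double bond to an imino nitrogen that bears a hydrogen of its own, and a single bond to the tertiary nitrogen N14. N14 holds two further groups: the methyl carbon C11, one of whose three hydrogens is H11, and a chain of three methylene groups. The chain ends in the primary amino nitrogen N7, and H7 is one of the two hydrogens on N7. Counted off the drawing, the molecule has thirteen bonds to hydrogen: one on the imino nitrogen, one on C8, three on C11, six along the chain and two on N7. Two bonds form and three break. N7-C8 forms and N14-C8 breaks, which hands the formamidine carbon from the nitrogen at one end of the chain to the nitrogen at the other end. C11-H11 breaks, N7-H7 breaks and H7-H11 forms, which joins the two freed hydrogens into `[H][H]`. C11-N14 rises to a double bond. The reacting atoms H11, C11, N14, C8, N7 and H7 form a ring of six at the transition state. In the product `[H]/N=[CH:8]/[NH:7]CCC[N:14]=[CH2:11]` the formamidine unit is still there, now with N7 for its amino nitrogen and with one hydrogen remaining on N7, while N14 and C11 make up a methylene imine at the opposite end of the chain. New at the end are dihydrogen and a second carbon-nitrogen double bond.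

The reactant of the second reaction, `N#[C:3][C@H:1](O)[C:13](=O)[OH:2]`, is a carboxylic acid whose carbon next to the carboxyl group, C1, is a stereocentre with four different partners: a hydrogen, a hydroxyl group, the cyano carbon C3 and the carboxyl carbon C13. C13 has a double bond to one oxygen and a single bond to the hydroxyl oxygen O2. The molecule has three bonds to hydrogen: one on C1, one on the hydroxyl oxygen at C1 and one on O2. One bond forms and two break. O2-C3 forms and C1-C3 breaks, which takes the cyano group from carbon to oxygen. C13-O2 breaks, and the hydroxyl group of the acid departs with the cyano group attached, giving cyanic acid, `N#[C:3][OH:2]`. C1-C13 rises to a double bond. What remains is `O=[C:13]=[CH:1]O`, a ketene in which C13 holds two double bonds, one to oxygen and one to C1, and C1 keeps its hydrogen and its hydroxyl group; the stereocentre at C1 has vanished. The reacting atoms C1, C3, O2 and C13 form a ring of four at the transition state. Every hydrogen of the reactant stays on the atom that held it at the start.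

The drawings show several shared features. Each reactant is an open chain. In each, a carbon with a multiple bond to nitrogen changes its partner within the molecule: the formamidine carbon passes from nitrogen to nitrogen, the cyano carbon from carbon to oxygen. In each, the bond beside the vacated site turns from single to double, and a small molecule departs. The two also differ in several respects. The formamidine contains carbon, nitrogen and hydrogen alone; the acid contains three oxygen atoms and one nitrogen. The small molecule is dihydrogen in one case and cyanic acid in the other. The six reacting atoms comprise two hydrogens, two carbons and two nitrogens; the four comprise three carbons and one oxygen. Read off the drawings, in the first reaction a hydrogen is among the atoms whose bonds form or break, in the second reaction none is; both start from one molecule and end as more than one.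

Each barrier is counted from the minimum at the reactant end of the path; all stand at ωB97M-V/def2-TZVP on geometries from B3LYP-D3(BJ)/def2-SVP in the gas phase. Zero-point and thermal terms come from a frequency calculation at B3LYP-D3(BJ)/def2-SVP, at 298.15 K. From electronic energy to free energy, the first reaction's barrier in kcal/mol reads 86.8 (electronic energy), 82.2 (zero-point energy added), 81.2 (enthalpy), 84.0 (free energy, harmonic, 1 atm), 83.4 (free energy, low modes after Grimme, 1 M). For the second reaction, in kcal/mol: 84.0 in electronic energy, 81.3 with zero-point energy, 81.1 as an enthalpy, 81.7 as a free energy (harmonic, 1 atm), 81.6 as a free energy (low modes after Grimme, 1 M). Moving the standard state from 1 atm to 1 M leaves both free-energy barriers as they are: in each reaction one species goes in and one saddle point comes out. Apart from the standard state, the last step moves the first reaction's barrier by about -0.5 and the second's by about -0.2 kcal/mol: the low modes' treatment after Grimme.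

For the formamidine that expels dihydrogen and the acid that expels cyanic acid, the first reaction's barrier less the second's is +2.8 kcal/mol in electronic energy and +1.8 kcal/mol in free energy (low modes after Grimme, 1 M): the gap moves by no more than 1.0 kcal/mol. In the calculation, zero-point energy shifts the first reaction's barrier by -4.6 and the second reaction's by -2.7 kcal/mol; 1.9 kcal/mol lies between the two steps, and the lower one is the first reaction's. Counted along the bonds to hydrogen of the two drawings, above 2,500 cm-1 the first reaction has thirteen modes in the reactant and eleven at the saddle point, the second three and three; in both the first count equals the number of bonds to hydrogen atoms. On the side of the formamidine C11-H11 breaks and N7-H7 breaks; of the two zero-point steps the modes above 2,500 cm-1 give -9.5 in the first reaction and -0.3 kcal/mol in the second, 9.2 kcal/mol apart, the lower in the first reaction; all other modes together give +4.9 in the first and -2.4 kcal/mol in the second. As in 78 of 100 pairs of this kind, the reaction with a hydrogen among the atoms whose bonds form or break has the lower zero-point step. The modes above 2,500 cm-1 are the stretches of the bonds to hydrogen; in the first reaction the two bonds to hydrogen that break have no such stretch at the saddle point, and these stretches' zero-point energy comes off the barrier. For the six-membered ring of reacting atoms, among the 1,084 reactions from one molecule with a hydrogen among the atoms whose bonds form or break, whose changing bonds close a ring of six, the zero-point step has a median of -3.9 and its first and last tenth at -5.4 and -2.1 kcal/mol: the first reaction's, -4.6 kcal/mol, lies between these two tenths. The four-membered ring has a group of its own: among the 2,894 reactions from one molecule with no hydrogen among the atoms whose bonds form or break, whose changing bonds close a ring of four, the zero-point step has a median of -1.9 and its first and last tenth at -3.3 and -0.8 kcal/mol: the second reaction's, -2.7 kcal/mol, lies between these two tenths.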